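The carbons whose bonds change carry their atom labels in the reaction `O[C@@]12C[C@H:7]([CH3:5])[C@@H:3]1[CH2:8]2>>OC1(C[CH:7]=[CH2:5])[CH:8]=[CH:3]1.[H][H]`. This step is classed by the bonds that change in it: a hydrogen-hydrogen bond forms, a carbon-carbon bond breaks, two carbon-hydrogen bonds break and two carbon-carbon single bonds become double bonds; the other members are steps that start from one molecule, taken from two public data sets and computed anew, that share this pattern. The sorting looks at the changing bonds and at which of them share an atom, at nothing beyond in the molecule; the members hold up to 8 non-hydrogen atoms.

The reactant `[CH3:5][C@H:7]1C[C@@]2(O)[CH2:8][C@@H:3]12` is a saturated alcohol with five ring carbons: a four-membered ring and a three-membered ring share one carbon-carbon bond. One end of that shared bond is an unlabelled carbon bearing the hydroxyl group; the other end is C3, which bears one hydrogen and is bonded to C7 and C8. C7 stands in the four-membered ring, bears one hydrogen and carries the methyl group whose carbon is C5; H5 is one of the three hydrogens on C5. C8 is the methylene corner of the three-membered ring, and H8 is one of its two hydrogens. An unlabelled methylene links C7 to the hydroxyl-bearing carbon and completes the four-membered ring.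

H5-H8 forms, giving `[H][H]`, and C5-H5 and C8-H8 break. C7-C3 breaks, which opens the four-membered ring. At the saddle point the reacting atoms H5, C5, C7, C3, C8 and H8 form a ring of six atoms. In `[CH2:5]=[CH:7]CC1(O)[CH:8]=[CH:3]1`, C8-C3 rises to a double bond within the three-membered ring, with one hydrogen each on C8 and C3, and C5-C7 rises to a double bond at the end of an allyl chain on the hydroxyl-bearing carbon.

In this class one molecule passes through the saddle point; level, geometries and harmonic frequencies: B3LYP-D3(BJ)/def2-SVP; an ideal gas, 298.15 K, 1 atm; barriers count from the minimum at the reactant end of the path. Three terms lead from the electronic barrier to the free energy of activation: zero-point energy, thermal enthalpy, and minus the temperature times the entropy, each as a change. This step's barrier goes from 92.6 kcal/mol in electronic energy to 85.4 kcal/mol in free energy: by -7.2 kcal/mol. The class is counted over 32 steps: their median correction is -7.0 kcal/mol, and four in five of them fall between -8.3 kcal/mol and -5.2 kcal/mol; the step told here lies inside that range. With 7.0 kcal/mol taken off, the electronic barrier met the barrier in free energy within 1.8 kcal/mol in at least four of five counted steps; the same serves for a further step of the class. Here: 85.6 kcal/mol with the median correction, 85.4 kcal/mol by the calculation: 0.2 kcal/mol apart, inside the margin.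

How often such an estimate holds was counted on some computed cases of the class; for further cases it may hold less often.

On the same geometries the more reliable ωB97M-V/def2-TZVP gives this step an electronic barrier of 100.9 kcal/mol.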